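Notes to self on the shift in `[H]/N=[CH:2]/[N:8](C)[CH:6]=[O:7]>>[H]/N=[CH:2]/[O:7]/[CH:6]=[N:8]/C`. The forecaster thought of a migration on seeing the structures: it pictured the carbon C2 leaving the amide nitrogen and ending up on the amide oxygen. Read straight off the drawing, the reactant `[H]/N=[CH:2]/[N:8](C)[CH:6]=[O:7]` has C2 bonded to N8, and N8 also carries a methyl group and the formyl carbon C6. In the product `[H]/N=[CH:2]/[O:7]/[CH:6]=[N:8]/C` the carbon C2 sits on O7. So C2-O7 forms and N8-C2 breaks. As drawn, N8-C6 rises to a double bond, and C6-O7 drops to a single bond. The reacting atoms C2, N8, C6 and O7 close a ring of four atoms at the transition state.

Now the reasoning that came before any number. The forecaster pictured O7 swinging toward C2 while the bond from N8 to C2 stretches. It reasoned that C6 would act as the bridge keeping the migrating carbon near both ends. The forecaster argued that nothing on the small ring could ease such a shift. It thought the imine nitrogen and the hydrogen on C2 would do little for a positive charge there, and it mistook the oxygen for the weaker nucleophilic end of the amide, though in a neutral amide the oxygen is more nucleophilic than the nitrogen. A costly four-centre shift was therefore expected. The forecaster judged the amide to be the better delocalised partner, so it expected a transition state looking like the product. The new bond to oxygen should then already be fairly short, and the forecaster thought that the bond to nitrogen would be stretched somewhat further.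

On to the computed geometry. The optimised saddle point has a C2-O7 distance of 1.76 Å at the transition state, against a C2-O7 distance of 1.37 Å at the product end of the path. The blind forecast of 1.80 Å for C2-O7 at the transition state came out 0.04 Å too long, which counts as a hit. For the bond that goes, the starting value is an N8-C2 distance of 1.39 Å at the reactant end of the path, and the saddle point shows an N8-C2 distance of 1.87 Å at the transition state. On this second length, the forecast of 1.88 Å for N8-C2 came out 0.01 Å too long, which counts as a hit. The structure carries a single imaginary frequency of 605i cm-1, and of the stretching of the two forming and breaking bonds in the imaginary mode, C2-O7 makes up 61%.

Next question: how high is the climb? A note on conventions: barriers are counted from the minimum at the reactant end of the path; unless something else is named they are given in electronic energy, in the gas phase, at B3LYP-D3(BJ)/def2-SVP. The calculation gives a barrier in electronic energy above the minimum at the reactant end of the path at B3LYP-D3(BJ)/def2-SVP in the gas phase that comes to 61.5 kcal/mol. The blind forecast of 41.0 kcal/mol for the barrier in electronic energy above the minimum at the reactant end of the path at B3LYP-D3(BJ)/def2-SVP in the gas phase came out 20.5 kcal/mol too low. For my own bookkeeping, the two ends of the path are separated by a 24.1 kcal/mol reaction energy in electronic energy between the minima at the two ends of the path at B3LYP-D3(BJ)/def2-SVP in the gas phase.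

Last question: where along the change does the saddle point sit? One definition for this: the bond orders are of Wiberg's kind, in the IAO basis and the charges are IAO charges. The forming bond has a bond order of 0.50 for C2-O7 at the transition state, and the breaking one has a bond order of 0.46 for N8-C2. The two bonds of the bridge show a bond order of 1.59 for N8-C6 and a bond order of 1.33 for C6-O7. In terms of progress, C2-O7 has made 50% of its change in bond order, and N8-C2 has made 58% of its change in bond order. On average the two forming and breaking bonds stand at 54% of their change in bond order. As for the path itself, the path runs in two stages through a single transition state, with no minimum between them. Regarding the position of the saddle point, the blind forecast that the transition state would be late does not hold: the transition state is central.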